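Of the two new carbon-carbon bonds in the step below, which is the shorter at the saddle point, and how high is the barrier to reaching it?

The reaction as drawn is `C(/N1[C@@H](CC(=N1)c1ccccc1)OC)(=N/OC(/[CH:6]=[CH:4]/c1ccccc1)=O)C.[cH:9]1[cH:1]o[cH:7][cH:8]1>>O1[C@@H:7]2[CH:8]=[CH:9][C@H:1]1[C@@H:6](C(O/N=C(/C)N1[C@@H](CC(c3ccccc3)=N1)OC)=O)[C@@H:4]2c1ccccc1`.

The reaction is a Diels-Alder reaction.

The drawn structures give the bond changes directly. Two bonds form, C4-C7 and C6-C1. The alkene bond C6-C4 drops to a single bond. In the furan ring, C8-C9 rises to a double bond, C7-C8 turns into a single bond and C9-C1 turns into a single bond. The ring oxygen stays bonded to C7 and C1, so in the product it bridges those two carbons.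

The neighbours of the reacting atoms deserve a look. C4 carries the phenyl ring. C6 carries the carbonyl carbon, whose single-bonded oxygen is attached to a nitrogen. In the furan, C7 and C1 each stand next to the ring oxygen and each bear one hydrogen, and the ring is symmetric as drawn. One partner thus offers two like ends, the other two unlike ends. A neural network potential named OrbMol v2 gave geometries and energies. The potential imitates ωB97M-V with def2-TZVPD. Energies and geometries both include a correction from a small network taught on like steps at the potential's target DFT level.

Do the two new bonds come out equally long at the saddle point? C6-C1 at the saddle, 2.14 Å, is longer than C4-C7, 2.04 Å. Beside these distances stand C4-C7 measuring 1.56 Å at the end of the path and C6-C1 measuring 1.57 Å at the path's product end.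

GFN2-xTB gave the Wiberg bond orders and the charges. How far have the bonds changed at the saddle point? The new bonds carry a C4-C7 bond order of 0.42 at the transition state and a C6-C1 bond order of 0.35. The alkene bond shows a C6-C4 bond order of 1.37. And the furan ring? The computation shows a C7-C8 bond order of 1.28, a C8-C9 bond order of 1.57 and a C9-C1 bond order of 1.29.

Which partner gives up electrons at this point? The furan has given up electron density at the saddle point, and the substrate has taken up electron density at the saddle point.

What is the barrier, and where does the step finish? Barriers are counted from the isolated molecules, in gas-phase electronic energy. The calculation finds a barrier that comes to 18.7 kcal/mol. For the step as a whole there is a -11.3 kcal/mol reaction energy between the separated, relaxed molecules of both sides. The barrier is that of one initial conformer. The carbonyl group on the alkene lies under the diene (endo), and the other approach is not told here.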